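Read as drawn, `Fc1ccccc1[C:8]#[N+:3][S-:1]` is a chain of three atoms, C8, N3 and S1, with a formal positive charge on N3 and a formal negative charge on S1. The ortho-fluorophenyl ring stands on C8, and S1 carries no substituent. Its partner `[CH2:6]=[C:4](C)C` has a carbon-carbon double bond between C4, which bears two methyl groups, and C6, a methylene end. The two ends of the chain can meet the two ends of the double bond in two ways, and either way a five-membered ring closes.

On the substituted carbon at carbon path, `Fc1ccccc1[C:8]#[N+:3][S-:1].C[C:4](C)=[CH2:6]>>C[C:4]1(C)[C:8](c2ccccc2F)=[N:3][S:1][CH2:6]1`, C8-C4 and S1-C6 form, giving `CC1(C)CSN=C1c1ccccc1F`. On the substituted carbon at sulfur path, `Fc1ccccc1[C:8]#[N+:3][S-:1].C[C:4](C)=[CH2:6]>>C[C:4]1(C)[S:1][N:3]=[C:8](c2ccccc2F)[CH2:6]1`, the partners are exchanged: C8-C6 and S1-C4 form, giving `C[C:4]1(C)[CH2:6][C:8](c2ccccc2F)=[N:3][S:1]1`. Each product has C4-C6 drawn as a single bond and C8-N3 drawn as a double bond, where the reactants have a double and a triple bond.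

The forecaster reasoned that the two methyl groups would polarize the double bond and leave C6 as the nucleophilic carbon. The forecaster thought that the fluorinated ring would make C8 the electrophilic end of the chain and that S1 would be its nucleophilic end. The matched pairing would then be C8 with C6 and S1 with C4. The forecaster argued that a bond between C4 and C8 would press the two methyl groups against the aryl ring and raise that barrier. It thought that the large sulfur atom would sit comfortably next to C4. Both arguments would point the same way, and the forecaster judged that the gap would be clear rather than marginal. The forecaster expected that the substituted carbon at sulfur path would have the lower barrier.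

What follows is electronic energy at ωB97M-V/def2-TZVP on geometries from B3LYP-D3(BJ)/def2-SVP in the gas phase wherever nothing else is named, with each barrier counted from the separated molecules. Turning to the barriers: the blind forecast that the substituted carbon at sulfur path would have the lower barrier holds: the barrier in electronic energy above the separated molecules at ωB97M-V/def2-TZVP//B3LYP-D3(BJ)/def2-SVP in the gas phase on the substituted carbon at carbon path, 12.9 kcal/mol, is higher than that on the substituted carbon at sulfur path, 11.5 kcal/mol. The blind forecast of 4.0 kcal/mol for the gap by which the substituted carbon at sulfur path would lie below the other, both barriers taken in electronic energy above the separated molecules at ωB97M-V/def2-TZVP//B3LYP-D3(BJ)/def2-SVP in the gas phase, came out 2.6 kcal/mol too large.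

What do the two saddle points look like in terms of their bonds? Bond orders are Wiberg bond orders in the IAO basis, at B3LYP-D3(BJ)/def2-SVP. Each transition state has two forming bonds to follow. C8-C4 stands at 29% of its change in bond order at the transition state of the substituted carbon at carbon path, and S1-C6 stands at 32% of its change in bond order. At the transition state of the substituted carbon at carbon path, S1-C6 and C8-C4 are about equally far along. The other pairing of atoms comes next. C8-C6 stands at 30% of its change in bond order at the transition state of the substituted carbon at sulfur path, and S1-C4 stands at 24% of its change in bond order.

Two questions can now be put to both structures at once: where each saddle point stands on its path, and how evenly its two bonds have moved. On the position, the transition state is early in both paths. The mean share of their change in bond order that the two forming bonds have made at the transition state of the substituted carbon at sulfur path, 27%, and that at the transition state of the substituted carbon at carbon path, 31%, are about the same. The evenness of the two bonds has its own measure, and the synchronicity at the transition state of the substituted carbon at sulfur path, 0.87, is smaller than that at the transition state of the substituted carbon at carbon path, 0.95.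

The two heights can now be set side by side: the barrier in electronic energy above the separated molecules at ωB97M-V/def2-TZVP//B3LYP-D3(BJ)/def2-SVP in the gas phase of the substituted carbon at carbon path lies 1.4 kcal/mol above that of the substituted carbon at sulfur path. The substituted carbon at sulfur path is favoured over the substituted carbon at carbon path, of the paths computed.

The two ring products differ in where the carbon with the two methyl groups ends up: C4 stands next to C8 in one ring and next to S1 in the other. For these two rings, the reaction energy in electronic energy between the separate, relaxed molecules of the two sides at ωB97M-V/def2-TZVP//B3LYP-D3(BJ)/def2-SVP in the gas phase on the substituted carbon at carbon path, -48.3 kcal/mol, is higher than that on the substituted carbon at sulfur path, -51.9 kcal/mol. One further pair of barriers remains to be read. The barrier in electronic energy above the separated molecules at B3LYP-D3(BJ)/def2-SVP in the gas phase on the substituted carbon at sulfur path, 6.7 kcal/mol, is lower than that on the substituted carbon at carbon path, 9.0 kcal/mol.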